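The forecaster thought at once of an acyl group shifting from one end of a three-carbon unit to the other. The reactant `C[C:4](=O)[C:2](C)(C)[C:6]#[CH:3]` carries the acetyl carbon C4 on the quaternary carbon C2, which also holds two methyl groups and the alkyne carbon C6. The product `C[C:4](=O)[CH:3]=[C:6]=[C:2](C)C` has C4 on C3, the carbon that bears the hydrogen. Between the two drawings C2-C4 breaks and C4-C3 forms. C2-C6 rises to a double bond, and C6-C3 drops to a double bond. The reacting atoms C4, C2, C6 and C3 make up a ring of four at the transition state.

The forecaster pictured C4 bridging C2 and C3 while it kept its methyl group and its oxygen. It reasoned that the carbonyl group could take up electron density from the loosening bond while the alkyne received the new contact, so that the bridging carbon would be neither a bare cation nor a radical. The forecaster argued that the alkyne would have to bend and that C2 would have to rehybridise, so it expected the climb to be demanding. The two methyl groups on C2 were thought to help by stabilising that carbon as its bond to C4 loosened. The forecaster judged the two sides to be roughly balanced in energy, so it expected a central transition state with both partial bonds stretched. It guessed that the breaking bond would be the shorter of the two, since the acyl carbon should still be held by its old partner while the alkyne carbon would only be beginning to respond.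

Now the geometry of the saddle point. The calculation gives lengths of 2.07 Å for C4-C3 and 2.12 Å for C2-C4 at the transition state. For what follows, charges are IAO charges and bond orders are Wiberg bond orders in the IAO basis, at B3LYP-D3(BJ)/def2-SVP on the data set's geometries. The calculation gives a bond order of 0.35 for C4-C3 at the transition state and a bond order of 0.34 for C2-C4. On how far each has come: C4-C3 has made 35% of its change in bond order, and C2-C4 has made 64% of its change in bond order. The two bonds of the carbon chain show a bond order of 1.29 for C2-C6 and a bond order of 2.24 for C6-C3. The calculation also gives a synchronicity of 0.70 at the transition state. On the migrating carbon and its new partner, the calculation finds C4 with a charge of 0.43 e at the transition state and C3 with a charge of -0.30 e.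

The next question is how high the saddle point stands. Here energies are given in electronic energy at B3LYP-D3/TZVP in the gas phase, unless something else is named, and a barrier is counted from the reactant as the data set optimised it on its own. The energies are the RGD1 data set's own, at B3LYP-D3/TZVP; the set assigned the saddle point to this reaction with a trained classifier and reports no path followed from it at a DFT level; bond orders and charges are ours, at B3LYP-D3(BJ)/def2-SVP on the data set's geometries. The calculation gives a barrier of 54.9 kcal/mol in electronic energy at B3LYP-D3/TZVP in the gas phase (above the reactant as the data set optimised it on its own). For the balance between the two sides it gives a reaction energy of -11.9 kcal/mol in electronic energy at B3LYP-D3/TZVP in the gas phase (between the molecules of the two sides, each as the data set optimised it on its own). At this level the calculation finds the step more downhill than the rough balance that was forecast. For the back reaction it gives a 66.8 kcal/mol reverse barrier in electronic energy at B3LYP-D3/TZVP in the gas phase (above the product as the data set optimised it on its own).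

That leaves the verdicts, item by item. On the new bond: the blind forecast of 2.20 Å for C4-C3 at the transition state came out 0.13 Å too long, which counts as a hit. On the old bond: the forecast of 2.05 Å for C2-C4 came out 0.07 Å too short, which counts as a hit. On the place of the saddle point between the two sides: the blind forecast that the transition state would be central holds: the transition state is central. On the height of the climb: the blind forecast of 37.0 kcal/mol for the barrier in electronic energy at B3LYP-D3/TZVP in the gas phase (above the reactant as the data set optimised it on its own) came out 17.9 kcal/mol too low.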